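`C[C:8](C)=[S+:7][O-:3].CS[C:6]#[CH:9]`

We start at the board with five atoms, the ring in which the bonds change: C8, S7, O3, C9 and C6. The reaction as drawn is `C[C:8](C)=[S+:7][O-:3].CS[C:6]#[CH:9]>>CS[C:6]1=[CH:9][O:3][S:7][C:8]1(C)C`. As drawn, from left to right, this step is a 1,3-dipolar cycloaddition of a sulfine (a thiocarbonyl oxide) to an alkyne.

Let us read the left side. In `C[C:8](C)=[S+:7][O-:3]` the sulfur S7 carries the positive formal charge, the oxygen O3 carries the negative one, and C8 holds two methyl groups and a double bond to S7. In `[CH:9]#[C:6]SC` the triple bond runs between C6, which bears a methylthio group, and the terminal C9, which bears a hydrogen.

On the right, in `CS[C:6]1=[CH:9][O:3][S:7][C:8]1(C)C`, we walk round the new ring from C6 to C9, to O3, to S7, to C8 and back to C6, and the formal charges are gone. Two bonds form: C8-C6 closes on one side of the ring and O3-C9 on the other. C8-S7 drops to a single bond, and C6-C9 stands as a double bond on the right. C8 meets C6 and O3 meets C9, so the methylthio group ends up on the ring carbon next to C8, and the hydrogen stays on C9, next to O3. The two methyl groups stay on C8, which is now a ring carbon with four single bonds. S7 keeps O3 and C8 as its two neighbours in the ring.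

Two things are open on this drawing: the place of the transition state on the path, and its height. Now we take the path from the reactant end. What follows is electronic energy at B3LYP-D3(BJ)/def2-SVP in the gas phase, with each barrier counted from the complex of the two partners, wherever nothing else is named. By bond order is meant the Wiberg bond order in the IAO basis. The path has a single stage.

Where does the transition state lie? In the calculation, the transition state is reached at 38% of the stretch of the path in which the bonds change. Early or late is judged here by the bond orders: on average the two forming bonds have come 31% of their way at the transition state (early under 40%, late over 60%), which makes it early; the place on the way, in per cent of the stretch, is a second measure.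

And how high does that saddle point stand? The calculation gives a barrier of 18.8 kcal/mol at B3LYP-D3(BJ)/def2-SVP in the gas phase, in electronic energy, above the complex of the two partners, and beside it stands a barrier of 26.6 kcal/mol at ωB97M-V/def2-TZVP//B3LYP-D3(BJ)/def2-SVP in the gas phase, in electronic energy, above the complex of the two partners.

Now we hold our eyes on C8-C6 and O3-C9. On the computed path, once 50% of the stretch of the path in which the bonds change lies behind, the electronic energy at B3LYP-D3(BJ)/def2-SVP in the gas phase has come to 16.3 kcal/mol above the complex of the two partners; C8-C6 measures 2.27 Å (bond order 0.43), O3-C9 measures 1.85 Å (0.56).

We stay with C8 and C6, and with O3 and C9. Once 96% of that stretch lies behind, the energy has come to -31.6 kcal/mol; C8-C6 measures 1.71 Å (bond order 0.90), O3-C9 measures 1.40 Å (1.01). The point at 96% of that stretch is not the path's end: its energy stands 19.1 kcal/mol above the minimum at the product end of the path. The calculation finds a -50.7 kcal/mol reaction energy at B3LYP-D3(BJ)/def2-SVP in the gas phase, in electronic energy, between the minima at the two ends of the path. A basis as small as def2-SVP describes oxidised sulfur poorly. On the same geometries the more reliable ωB97M-V/def2-TZVP gives this step a reaction energy of -41.6 kcal/mol.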